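The forecaster worked from a drawing. It had the two structures, the bonds that change, the level and the medium, and it saw no number from the calculation. The drawing is this: `FC(F)(F)c1cccc([CH2:5]/[CH:9]=[CH:1]\[CH:4]=[CH2:8])c1>>FC(F)(F)c1cccc(/[CH:5]=[CH:9]\[CH:1]=[CH:4]/[CH3:8])c1`.

On the left, C5 carries the aryl ring with its trifluoromethyl group, the hydrogen H5 and a chain that runs on through C9, C1 and C4 to a methylene end at C8. The chain holds two double bonds, C9-C1 and C4-C8, joined by the single bond C1-C4. On the right, the former H5 stands on C8, now a methyl carbon, and the new double bond C5-C9 stands next to the ring. The hydrogen has to travel from one end of the chain to the other, with C9, C1 and C4 lying between its start and its goal. H5-C5 breaks and H5-C8 forms. C5-C9 rises to a double bond, C9-C1 drops to a single bond, C1-C4 rises to a double bond and C4-C8 drops to a single bond. The ring and its trifluoromethyl group stay as drawn. As drawn, from left to right, this step is a [1,5]-sigmatropic hydrogen shift.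

The forecaster reasoned that the ring on C5 would weaken H5-C5 and ease the departure of H5. It reasoned that the product would have its chain in conjugation with the ring, and that the reactant would lack this. The forecaster concluded that the step should run noticeably downhill. The forecaster argued that a downhill step should have an early transition state. It expected H5 to stand slightly closer to C5 than to C8 at that point. The forecaster assumed a typical distance for shifts of this kind and skewed the two lengths accordingly. The forecaster reasoned from unsubstituted dienes for the barrier. It thought the weakened bond at C5 and the conjugation gained in the product should trim that figure.

Now to the structures from the calculation. The saddle point comes with a single imaginary frequency of 1542i cm-1. Start with the carbon that gives up the hydrogen. The path opens with an H5-C5 distance of 1.10 Å at the reactant end of the path, and the saddle point has an H5-C5 distance of 1.45 Å at the transition state. The forecast of 1.42 Å for H5-C5 is 0.03 Å shorter than the calculated value and counts as a hit. Now the carbon that receives the hydrogen. The path closes with an H5-C8 distance of 1.10 Å at the product end of the path, and the saddle point has an H5-C8 distance of 1.44 Å at the transition state. The forecast of 1.52 Å for H5-C8 is 0.08 Å longer than the calculated value and counts as a hit. H5-C8 at the transition state, 1.44 Å, and H5-C5, 1.45 Å, are about the same.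

For what comes next, by bond order is meant the Wiberg bond order in the IAO basis, by charge the IAO charge, at B3LYP-D3(BJ)/def2-SVP. How far has each bond come? The saddle point shows a bond order of 0.45 for H5-C5 at the transition state and a bond order of 0.46 for H5-C8. H5-C5 has made 52% of its change in bond order, and H5-C8 has made 48% of its change in bond order. The two forming and breaking bonds have made 50% of their change in bond order on average. The calculation reports a synchronicity of 0.96 at the transition state. The blind forecast that the transition state would be early does not hold: the saddle point is central. H5-C5 and H5-C8 are about equally far along at the transition state. Along the path H5-C5 and H5-C8 change together, and along the path the bonds change in one stage. Turning to the vibration itself, of the stretching of the two forming and breaking bonds in the imaginary mode, H5-C5 makes up 51%.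

The carbon chain changes in the same step. At the saddle point it shows a bond order of 1.30 for C5-C9 at the transition state and a bond order of 1.40 for C1-C4. Beside those stand a bond order of 1.51 for C9-C1 and a bond order of 1.42 for C4-C8.

What about the charge on the atoms in play? The travelling hydrogen comes with 0.15 e on H5 at the reactant end of the path and then 0.14 e on H5 at the transition state. The carbon that gives it up has -0.25 e on C5 at the reactant end of the path and then -0.21 e on C5 at the transition state. The carbon that takes it has -0.28 e on C8 at the reactant end of the path and then -0.34 e on C8 at the transition state.

That leaves the energy, the part a chemist planning a reaction looks at hardest. Here, unless the sentence names something else, read every energy as electronic energy at ωB97M-V/def2-TZVP on geometries from B3LYP-D3(BJ)/def2-SVP in the gas phase and every barrier as measured from the reactant at its lowest located minimum. Between the two ends of the step lies a reaction energy of -2.4 kcal/mol at ωB97M-V/def2-TZVP//B3LYP-D3(BJ)/def2-SVP in the gas phase, in electronic energy, between the reactant and the product, each at its lowest located minimum. Next comes the solvent question, with one solvent of each kind. The barrier, counted from the reactant at its lowest located minimum, moves by 0.4 kcal/mol on the way from the gas phase into the SMD (solvation model based on density) continuum model of toluene, at B3LYP-D3(BJ)/def2-SVP, in electronic energy: the two values count as about the same. The barrier, counted from the reactant at its lowest located minimum, moves by 0.8 kcal/mol on the way from the gas phase into the SMD (solvation model based on density) continuum model of acetonitrile, at B3LYP-D3(BJ)/def2-SVP, in electronic energy: the two values count as about the same. How high is the climb itself, level by level? Keeping the structures of the saddle point and of the minima on both sides as B3LYP-D3(BJ)/def2-SVP gave them, the barrier in electronic energy above the reactant at its lowest located minimum in the gas phase is 33.4 kcal/mol at B3LYP-D3(BJ)/def2-SVP, 36.6 kcal/mol at M06-2X/6-31G(d), 31.5 kcal/mol at PBE0-D3(BJ)/def2-SVP, 37.0 kcal/mol at ωB97X-D/6-311+G(d,p) and 37.8 kcal/mol at ωB97M-V/def2-TZVP. The blind forecast of 32.0 kcal/mol for the barrier in electronic energy above the reactant at its lowest located minimum at ωB97M-V/def2-TZVP//B3LYP-D3(BJ)/def2-SVP in the gas phase lies 5.8 kcal/mol under the calculated value.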